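`C[C:2](=O)[C@@:1]1(C)[CH:7]=[CH:3][C:8](c2ccc(C#N)cc2)=[CH:9]1`

C2-C7 has to form and C2-C1 has to break, read off the reaction as drawn: `C[C:2](=O)[C@@:1]1(C)[CH:7]=[CH:3][C:8](c2ccc(C#N)cc2)=[CH:9]1>>C[C:2](=O)[C@@H:7]1[C:1](C)=[CH:9][C:8](c2ccc(C#N)cc2)=[CH:3]1`.

As drawn, from left to right, this step is a [1,5]-sigmatropic shift of an acyl group around a cyclopentadiene ring.

The reactant is built on a five-membered carbocycle: C1, C7, C3, C8 and C9 in that sequence round the ring, which closes back on C1. C1 is the one saturated ring carbon. It has no hydrogen, carries a methyl group and an acetyl group, and is a stereocentre. The acetyl group is bonded to the ring through its carbonyl carbon, C2; the oxygen and the methyl group on C2 are spectators in the drawn change. The ring holds two double bonds as drawn, C7-C3 and C8-C9, joined by the single bond C3-C8. C7, C3 and C9 each carry one hydrogen. C8 carries a para-cyanophenyl group.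

C7, a ring neighbour of C1, is the carbon that bears the acetyl group in the product. C2-C1 breaks and C2-C7 forms, and C2 keeps its oxygen and its methyl group. The ring stays five-membered, and the same five carbons make it up. Inside it, C7-C3 drops to a single bond, C8-C9 drops to a single bond, C1-C9 rises to a double bond and C3-C8 rises to a double bond.

The new saturated ring carbon is C7, a stereocentre now bearing the acetyl group and one hydrogen. C1 is now a double-bond carbon whose one substituent is the methyl group. C8 still carries the para-cyanophenyl group.

Counted from the reactant at its lowest located minimum; in this class one molecule passes through the saddle point; all at B3LYP-D3(BJ)/def2-SVP in the gas phase, the geometries and harmonic frequencies too.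

The energy that vibrations keep at absolute zero, the zero-point energy, differs between starting point and saddle point: that difference is added.

25.7 kcal/mol in electronic energy, 24.3 kcal/mol with zero-point energy: a correction of -1.4 kcal/mol.

145 reactions of the class are counted: their median correction is -1.0 kcal/mol, and four of five run from -1.5 kcal/mol to -0.8 kcal/mol.

What to try on a further reaction of the class: take off 1.0 kcal/mol, allow a margin of 0.5 kcal/mol; at least four cases in five stayed inside that.

Here: 25.7 kcal/mol less 1.0 kcal/mol leaves 24.7 kcal/mol, against 24.3 kcal/mol computed: 0.4 kcal/mol apart, inside the margin.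

How often such an estimate holds was counted on some computed cases of the class; for further cases it may hold less often.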